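The forecaster thought of the trifluoroacetyl group on the alkene as soon as the structures were in view. What exactly is on the page? The step as drawn is `CC(C)(C)[N+:9](=[CH2:4])[O-:3].O=C(C(F)(F)F)[CH:7]=[CH2:5]>>CC(C)(C)[N:9]1[CH2:4][CH2:5][C@@H:7](C(=O)C(F)(F)F)[O:3]1`. The step drawn here, read from left to right, is a 1,3-dipolar cycloaddition of a nitrone to an alkene. Partner A is `[CH2:4]=[N+:9]([O-:3])C(C)(C)C`, which bears O3, C4 and N9, and partner B is `[CH2:5]=[CH:7]C(=O)C(F)(F)F`, which bears C5 and C7.

What can be read off the drawing alone? N9, C4, C5, C7 and O3 make up a ring of five atoms in the product. Two bonds form, C4-C5 and O3-C7. C4-N9 drops to a single bond, and C5-C7 drops to a single bond. The trifluoroacetyl group stays on C7, and the tert-butyl group stays on N9.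

What lies beyond the drawing has to be reasoned out, and three questions are open: the lengths of the forming bonds, the height of the barrier, and the look of the transition state. The forecaster reasoned that the trifluoroacetyl group made the alkene strongly electron-poor, so partner A should donate into partner B. It reasoned that C5 carried the largest lobe of the acceptor orbital, and that the strongest interaction would lie between C4 and C5. C4-C5 was therefore expected to be shorter than O3-C7 at the transition state. The trifluoroacetyl group on C7 should also stand in the way of O3 and spread the negative charge developing on C7, and both effects should lengthen O3-C7 further. How high should the climb be? The strong acceptor was expected to lower the barrier. Both forming bonds should still be long at the transition state, and the fragments should be only partly pyramidalized. The forecaster concluded that such a barrier and such uneven bond making would mean an early transition state.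

Now the calculation. Its transition state is exo, with the trifluoroacetyl carbonyl group s-cis to the reacting C5-C7 double bond, and the reacting atoms there form a ring of five atoms. What is a length at that point to be set against? The calculation offers C4-C5 at 1.54 Å at the product end of the path, and the structure in question has C4-C5 at 1.98 Å at the transition state. The forecast of 2.15 Å for C4-C5 proved 0.17 Å too long. The other new bond gets the same yardstick: O3-C7 at 1.41 Å at the product end of the path, set against O3-C7 at 2.42 Å at the transition state. The forecast of 2.55 Å for O3-C7 proved 0.13 Å too long, which counts as a hit.

What does it cost to bring the two partners into that shape? Before any energy can be read, its terms have to be fixed: unless something else is named, barriers are counted from the complex of the two partners and given in electronic energy, in the gas phase, at PBE0-D3(BJ)/def2-TZVP//B3LYP-D3(BJ)/def2-SVP. Partner A needs 10.1 kcal/mol of electronic energy to distort partner A into its transition-state shape at B3LYP-D3(BJ)/def2-SVP in the gas phase. Partner B needs 9.9 kcal/mol of electronic energy to distort partner B into its transition-state shape at B3LYP-D3(BJ)/def2-SVP in the gas phase. Against that cost stands an electronic interaction energy of -22.5 kcal/mol between the two distorted partners at the transition state at B3LYP-D3(BJ)/def2-SVP in the gas phase. How high, then, is the climb? The calculation arrives at a barrier that comes to 7.6 kcal/mol above the complex of the two partners, in electronic energy at PBE0-D3(BJ)/def2-TZVP//B3LYP-D3(BJ)/def2-SVP in the gas phase. The blind forecast of 12.5 kcal/mol for the barrier in electronic energy above the complex of the two partners at PBE0-D3(BJ)/def2-TZVP//B3LYP-D3(BJ)/def2-SVP in the gas phase proved 4.9 kcal/mol too high. And the other end of the path? There comes a reaction energy that comes to -24.0 kcal/mol between the minima at the two ends of the path, in electronic energy at PBE0-D3(BJ)/def2-TZVP//B3LYP-D3(BJ)/def2-SVP in the gas phase.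

One question remains, the look of the transition state, and it needs a second measure beside length: by bond order is meant the Wiberg bond order in the IAO basis, by charge the IAO charge, at B3LYP-D3(BJ)/def2-SVP. What do the two new bonds show at that point? The calculation finds a bond order of 0.50 for C4-C5 at the transition state and a bond order of 0.21 for O3-C7. How do these compare with the full change? C4-C5 has made 49% of its change in bond order, and O3-C7 has made 21% of its change in bond order. What motion carries the system over the top? The optimised structure has a single imaginary frequency of 449i cm-1. Of the stretching of the two forming bonds in the imaginary mode, C4-C5 makes up 96%. The path runs in two stages through a single transition state, with no minimum between them. The two forming bonds have made 35% of their change in bond order on average at the transition state. The blind forecast that the transition state would be early holds: this is an early transition state.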